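The structure to read is `O=C[N:6]1[CH2:3][CH2:5][CH:4]([CH:1](c2ccccc2)c2ccccc2)[CH2:7][CH2:2]1`, a formyl piperidine carrying a diphenylmethyl group. Start at the formyl group, which sits on N6. From N6 the ring runs through C2 and C7 to C4, then on through C5 and C3 and back to N6. C4 carries C1, and C1 carries the phenyl rings. The moving part is the ring itself, read as C3-C5-C4-C7-C2-N6, while the formyl group and the phenyl rings lie outside it. What happens here is a piperidine ring moving out of its chair. The chair is the one in which C1 on C4 is equatorial. The ring starts as a chair and finishes as a twist-boat. The source of both energies and geometries is OrbMol v2, a neural network potential.

The forecaster began from the ordinary chair-to-twist-boat change of a saturated ring, with a half-chair-like top and a shallow twist-boat minimum beyond it. It then reasoned that the formyl group on N6 drew the lone pair into the carbonyl, leaving the nitrogen nearly planar, flattening the ring there and keeping the amide unit close to coplanar with C2 and C3 throughout. A flatter nitrogen, it argued, paid less torsional strain around C2-N6 and C3-N6, and the twist form could place N6 where its torsions were small, so both barrier and end energy ought to fall a little below the all-carbon values. The reduction had to stay modest, it added, because the top still eclipsed bonds along the carbon side, C5-C4 and C4-C7. The diphenylmethyl group, equatorial at the start, was judged to stay pseudo-equatorial in the twist-boat with C1 pointing away from the ring, adding little strain, though the phenyl rings might rotate a little to avoid the hydrogens on C5 and C7 at a tiny cost. Any gain in dispersion contact with the ring was dismissed as small, and the remote formyl group was taken to remain conjugated without rotating. It committed to a barrier just under the all-carbon figure and an end point a shade below the all-carbon one.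

How much energy does the ring need to leave its chair, and where does it end up? Counting starts at the first minimum, with gas-phase electronic energy, unless noted. The path climbs over a 7.9 kcal/mol barrier in electronic energy. The barrier comes from a single starting conformer. Beside that figure stands a barrier of 7.9 kcal/mol in free energy at 298 K, low modes treated after Grimme. The end lies 4.4 kcal/mol above the start in electronic energy. In free energy at 298 K the end lies at 4.2 kcal/mol against the start. That leaves 3.5 kcal/mol in electronic energy for the reverse step. The step stops short of the inverted chair, which was left out. The sum of the three bond angles at N6 is about 360° in the chair, 360° at the top and about 360° in the twist-boat. The total pucker of the ring is 0.55 Å in the chair, 0.59 Å at the top and 0.75 Å in the twist-boat. The potential was trained to match ωB97M-V in def2-TZVPD. For the barrier in electronic energy the guess came to 9.8 kcal/mol, 1.9 kcal/mol too high. On the end minus the start in electronic energy the forecaster named 4.6 kcal/mol, which is 0.2 kcal/mol too high.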